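What sits around the reacting atoms? In `CC(C)(C)[CH2:3][C:1](=O)[CH:9]=[N+:4]=[N-:7]` the carbonyl carbon C1 carries the oxygen, the methylene carbon C3 and the diazo carbon C9. C3 in turn bears a tert-butyl group, and C9 bears one hydrogen and the N4-N7 unit.

Which bonds must change to reach `CC(C)(C)[CH2:3][CH:9]=[C:1]=O` and `[N:4]#[N:7]`? C3-C1 breaks and C3-C9 forms, so the alkyl group moves from one carbon to its neighbour. C9-N4 breaks, which sets dinitrogen free. N4-N7 rises to a triple bond, C1-C9 rises to a double bond, and C1 ends as the middle carbon of a ketene.

How high would the climb be, judged from the structures alone? The forecaster reasoned that the ease of nitrogen loss governs the barrier. It reasoned that conjugation of the diazo group with the carbonyl should make C9-N4 harder to break. The migrating group was expected to help by feeding electron density to C9 as nitrogen leaves, but a primary alkyl group was thought to be only a moderate migrator.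

And the energy of the whole step? The forecaster argued that nitrogen loss alone should cost or yield next to nothing (a mistake, since forming the free carbene is well uphill), while the passage from an acyl carbene to a ketene should release a great deal.

A convention comes before any number: energies are given in electronic energy at ωB97M-V/def2-TZVP//B3LYP-D3(BJ)/def2-SVP in the gas phase, unless something else is named, and a barrier is counted from the reactant at its lowest located minimum. For the saddle point the calculation finds a barrier in electronic energy above the reactant at its lowest located minimum at ωB97M-V/def2-TZVP//B3LYP-D3(BJ)/def2-SVP in the gas phase that comes to 33.4 kcal/mol. On the height of the climb, the blind forecast of 28.0 kcal/mol for the barrier in electronic energy above the reactant at its lowest located minimum at ωB97M-V/def2-TZVP//B3LYP-D3(BJ)/def2-SVP in the gas phase was 5.4 kcal/mol too low. The blind forecast of -35.0 kcal/mol for the reaction energy in electronic energy between the separate, relaxed molecules of the two sides at ωB97M-V/def2-TZVP//B3LYP-D3(BJ)/def2-SVP in the gas phase was 1.5 kcal/mol too low, which counts as a hit.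

What becomes of the same saddle point in the other kinds of energy? With the vibrations counted at their lowest level, going from electronic energy to electronic energy with zero-point energy at B3LYP-D3(BJ)/def2-SVP in the gas phase lowers the barrier, counted from the reactant at its lowest located minimum, by 3.9 kcal/mol. The enthalpy of activation is the difference in heat content between saddle point and reactant, thermal energy of motion included. For this kind, going from electronic energy to enthalpy at B3LYP-D3(BJ)/def2-SVP in the gas phase lowers the barrier, counted from the reactant at its lowest located minimum, by 3.1 kcal/mol. Next in line is a barrier in free energy (harmonic, 1 atm) above the reactant at its lowest located minimum at ωB97M-V/def2-TZVP//B3LYP-D3(BJ)/def2-SVP in the gas phase that comes to 28.3 kcal/mol. Treating the low modes differently yields a barrier in free energy (low modes after Grimme, 1 atm) above the reactant at its lowest located minimum at ωB97M-V/def2-TZVP//B3LYP-D3(BJ)/def2-SVP in the gas phase that comes to 28.7 kcal/mol. Changing the standard state of the harmonic value leaves a barrier in free energy (harmonic, 1 M) above the reactant at its lowest located minimum at ωB97M-V/def2-TZVP//B3LYP-D3(BJ)/def2-SVP in the gas phase that comes to 28.3 kcal/mol.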